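`C[N:7]=[C:2]=N.C[CH:9]=[O:3]`

Begin with the ring of atoms in which the bonds change: at the saddle point N7, C2, O3 and C9 form a ring of four atoms, and you can find all four of them in the reaction as drawn, `C[N:7]=[C:2]=N.C[CH:9]=[O:3]>>[H]/N=[C:2]1\[O:3][CH:9](C)[N:7]1C`. A carbon-nitrogen bond forms, a carbon-oxygen bond forms, a carbon-nitrogen double bond becomes a single bond and a carbon-oxygen double bond becomes a single bond: this pattern the step shares with the other members of its class, steps that start from two molecules, all from a public data set, all recomputed at one level. Of a structure only the changing bonds, and which of them have an atom in common, decide on membership; 9 non-hydrogen atoms is the largest member's size.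

What are the two molecules? On the left stands methylcarbodiimide, whose central carbon, C2, carries two double bonds, one to N7 and one to a second nitrogen. N7 bears a methyl group, and the second nitrogen bears a hydrogen. The partner is acetaldehyde, in which C9 bears a methyl group and a hydrogen and has a double bond to O3.

Which bonds change, and between which atoms? Two new bonds link the molecules. N7-C9 forms, joining the methyl-bearing nitrogen to the aldehyde carbon, and C2-O3 forms, joining the central carbon to the oxygen. Each molecule gives up a double bond in the same step: C9-O3 drops to a single bond, and N7-C2 drops to a single bond.

And what is new in the product? You now have a ring of two carbons, one nitrogen and one oxygen, closed by N7-C9 and C2-O3. C9 bears a nitrogen and an oxygen beside its methyl group and its hydrogen, N7 has three single bonds, and the one double bond left at C2 lies outside the ring.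

B3LYP-D3(BJ)/def2-SVP for energies, geometries and harmonic frequencies alike, ideal gases at 298.15 K and 1 atm each; in this class two molecules meet at the saddle point, and barriers count from the separated molecules. To the electronic barrier are added the changes in zero-point energy and thermal enthalpy and the entropy term, which is minus the temperature times the change in entropy. This step has an electronic barrier of 28.7 kcal/mol; in free energy it stands at 42.1 kcal/mol: a correction of +13.4 kcal/mol. Two molecules become one unit at the saddle point, so free motion turns into vibration: the entropy term alone comes to +12.9 kcal/mol. Counted over 46 of the class's steps, the correction has a median of +14.1 kcal/mol; the middle four fifths reach from +12.8 kcal/mol to +15.1 kcal/mol; the step told here lies inside that range. An estimate for a further step of the class: its electronic barrier and 14.1 kcal/mol on top, give or take 1.3 kcal/mol; at least four counted steps in five bear that out. 28.7 kcal/mol plus 14.1 kcal/mol makes 42.8 kcal/mol; computed: 42.1 kcal/mol; the gap, 0.7 kcal/mol, lies inside the margin.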